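What changes when an acetyl-bearing nitrile sulfide meets a ketone with two cyclopropyl groups?

Let us take it slowly and begin with the drawing itself: `CC(=O)[C:9]#[N+:6][S-:1].C1CC1[C:5](C1CC1)=[O:8]>>CC(=O)[C:9]1=[N:6][S:1][O:8][C:5]1(C1CC1)C1CC1`.

On the left, C9 carries the acetyl group and is joined by a triple bond to N6, and N6 is joined to S1. N6 bears a positive formal charge and S1 a negative one. In the other partner, C5 carries the two cyclopropyl groups and is joined by a double bond to O8. Each cyclopropyl group is a ring of three carbons, and the drawing leaves both rings unchanged on the right. The acetyl group also appears unchanged on the right, still on C9.

Now read the right-hand side. The product as drawn holds a five-membered ring. Going round it, the atoms are C9, N6, S1, O8 and C5, and the formal charges are gone. Two new bonds form, C9-C5 and S1-O8. C9-N6 drops to a double bond and C5-O8 drops to a single bond. C5 now carries four single bonds: to C9, to O8 and to its two cyclopropyl groups. S1 now has two neighbours, N6 and O8.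

With the structures read, we can name the step. The step drawn here, read from left to right, is a 1,3-dipolar cycloaddition of a nitrile sulfide to a carbonyl group. This way round is one of two ways in which these two partners could add; calculation alone does not settle which way such partners take in an experiment.

Now we walk along the path, and two conventions come with the numbers. Here the level is B3LYP-D3(BJ)/def2-SVP in the gas phase, energies are told in electronic energy and a barrier is measured from the complex of the two partners, save where something else is named. By bond order is meant the Wiberg bond order in the IAO basis.

Keep your eye on two pairs of atoms, C9 with C5 and S1 with O8. On those pairs, the point at 1% of the stretch of the path in which the bonds change has an electronic energy at B3LYP-D3(BJ)/def2-SVP in the gas phase of 10.3 kcal/mol above the complex of the two partners, with 2.46 Å for C9-C5 (bond order 0.06), 2.76 Å for S1-O8 (0.03).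

Where does the transition state lie? The transition state lies at 48% of the stretch of the path in which the bonds change.

And how high does it stand? The calculation finds a barrier that comes to 23.6 kcal/mol above the complex of the two partners, in electronic energy at B3LYP-D3(BJ)/def2-SVP in the gas phase. Beside it stands a barrier that comes to 24.7 kcal/mol above the complex of the two partners, in electronic energy at ωB97M-V/def2-TZVP//B3LYP-D3(BJ)/def2-SVP in the gas phase.

How far have the two forming bonds come by then? At the transition state the two forming bonds stand, on average, at 41% of their change in bond order; under 40% counts as early and over 60% as late, so it is central; the per cent of the stretch measures something else, the place on the way. Along the path the bonds change in one stage.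

Now turn to C9-C5 and S1-O8 once more. For these bonds, the point at 99% of the stretch of the path in which the bonds change has an electronic energy at B3LYP-D3(BJ)/def2-SVP in the gas phase of 2.9 kcal/mol above the complex of the two partners, with 1.56 Å for C9-C5 (bond order 0.93), 1.91 Å for S1-O8 (0.77). From the point at 99% of that stretch the energy has 8.1 kcal/mol yet to fall to the minimum at the product end of the path. The calculation gives a -5.2 kcal/mol reaction energy between the minima at the two ends of the path, in electronic energy at B3LYP-D3(BJ)/def2-SVP in the gas phase. With the geometries unchanged, a better level, ωB97M-V/def2-TZVP, gives this step a reaction energy of -20.2 kcal/mol.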